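`C[C:2]#[N+:5][CH2-:9].CC(=O)OC[C:4]#[C:3]C>>CC(=O)OC[C:4]1=[C:3](C)[CH2:9][N:5]=[C:2]1C`

`[CH:2]#[N+:5][CH2-:9].CC(=O)OC[C:4]#[C:3]C>>CC(=O)OC[C:4]1=[C:3](C)[CH2:9][N:5]=[CH:2]1`

Read from left to right, both reactions drawn here are of one class: each is a 1,3-dipolar cycloaddition of a nitrile ylide to an alkyne.

One group tells the two drawings apart: C2 of the nitrile ylide carries a methyl group in the methyl member and a hydrogen atom in the hydrogen member. All else in the starting materials is shared. The ylide is a chain of three atoms, C2, N5 and C9, with a carbon-nitrogen triple bond between the first two. N5 has the formal positive charge, and C9 is a methylene end with the formal negative charge. The partner in both members is an internal alkyne, with C3 and C4 as its triple-bonded carbons. C3 bears a methyl group of its own, and C4 bears a methylene group that leads through oxygen to an acetate ester. Two bonds form, C2-C4 and C9-C3, and none breaks as drawn. C4-C3 goes from triple to double, and the ylide's carbon-nitrogen triple bond becomes a double bond. The varied group therefore sits directly on a reacting atom, C2. Each product is a neutral five-membered ring with one nitrogen. C9 is now a ring methylene, C3 still has its methyl group, C4 still has the acetate side chain, and C2 still has the methyl group or the hydrogen atom of its member.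

A gap is called only where it is larger than 1.0 kcal/mol; one set of geometries, from B3LYP-D3(BJ)/def2-SVP, serves both kinds of energy, and the harmonic frequencies come from there too; every barrier below is computed at B3LYP-D3(BJ)/def2-SVP in the gas phase; both members' barriers are counted from the separated molecules; the free energies are for 298.15 K, each molecule taken as an ideal gas at 1 atm; two freely moving molecules have become one body at the saddle point, which trades translation and rotation for vibration, and the free energy counts this trade where the electronic energy does not. For the methyl member the barrier in electronic energy is 5.4 kcal/mol, for the hydrogen member it is 6.9 kcal/mol; between the two lies a gap of 1.5 kcal/mol, the methyl member being the lower. In free energy one finds a barrier of 18.9 kcal/mol for the methyl member and of 20.5 kcal/mol for the hydrogen member; between the two lies a gap of 1.6 kcal/mol, the methyl member being the lower. The change from electronic energy to free energy moves the methyl member's barrier by +13.5 kcal/mol and the hydrogen member's by +13.6 kcal/mol; the gap, the hydrogen member's barrier less the methyl member's, goes from +1.5 kcal/mol to +1.6 kcal/mol: a move of 0.1 kcal/mol. Taking the counted pairs of the class together, 136 pairs of 153 reactions, the same change of the kind of energy moves a barrier by 12.6 kcal/mol in the median and a pair's gap by 0.5 kcal/mol, sizes without sign; eight of ten gaps move by 1.1 kcal/mol or less; the order that is called in electronic energy, in 99 pairs, stands in free energy in 86, is turned round in 1 and is too close to call in 12; the count takes in this pair too. When a further pair of the class is taken up, what the gap is in electronic energy serves as the estimate in free energy, and eight of ten stay within 1.1 kcal/mol of that; a barrier by itself moves by 12.6 kcal/mol in the median, at least twice as far as a gap (0.5 kcal/mol); what is counted is what the change of the kind of energy does to a pair's gap, not the error of the harmonic treatment. The gap of this pair moves by 0.1 kcal/mol, which lies within the 1.1 kcal/mol that covers eight cases of ten; and the order stands: the lower barrier is the methyl member's in electronic energy and in free energy.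

How often such an estimate holds was counted on some computed cases of the class; for further cases it may hold less often.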